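`COC(=O)[C:7]#[N+:9][N-:8]C.C/[CH:2]=[CH:3]/CO`

Student: How do I read this step, starting from the two molecules and ending at the ring?

Tutor: Two bonds have to be made, C7-C3 and N8-C2, and you can read them off the reaction as drawn: `COC(=O)[C:7]#[N+:9][N-:8]C.C/[CH:2]=[CH:3]/CO>>COC(=O)[C:7]1=[N:9][N:8](C)[C@H:2](C)[C@H:3]1CO`. None has to break outright. C3-C2, a double bond on the left, drops to a single bond, and C7-N9, drawn triple on the left, is drawn double on the right. As drawn, from left to right, this step is a 1,3-dipolar cycloaddition of a nitrile imine to an alkene.

Now go through the atoms one at a time. In the nitrile imine, C7 carries the ester group and is joined to N9, which bears a formal positive charge. N9 is joined to N8, which bears a formal negative charge and a methyl group. In the alkene, C2 carries a methyl group and C3 carries a hydroxymethyl group, with a hydrogen on each of these two carbons. Follow the links around: C7 to C3, C3 to C2, C2 to N8, N8 to N9, N9 to C7. That closes a ring of five atoms in the product, and the drawing there shows neither formal charge. The ester group stays on C7, outside the ring, and the methyl group stays on N8.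

Those are the drawn facts, and the rest comes from the calculation. To talk about the bonds along the path, we need a yardstick: bond orders are Wiberg bond orders in the IAO basis. Along the path the bonds change in one stage.

Where does the transition state lie? The transition state comes at 30% of the stretch of the path in which the bonds change. How far have the bond changes come at that point? Judged by how far the bond changes have come at the transition state, 21% on average (under 40% early, over 60% late), the transition state is early; the per cent of the stretch says where it lies on the way, which is another measure.

To put energies on this path, fix the convention. The setting, unless another is named: electronic energy, B3LYP-D3(BJ)/def2-SVP, the gas phase, with a barrier measured from the complex of the two partners.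

How high is the barrier? The climb comes out as a barrier of 9.3 kcal/mol in electronic energy above the complex of the two partners at B3LYP-D3(BJ)/def2-SVP in the gas phase. Beside it stands a barrier of 12.6 kcal/mol in electronic energy above the complex of the two partners at ωB97M-V/def2-TZVP//B3LYP-D3(BJ)/def2-SVP in the gas phase.

Take the path on beyond the transition state and look at the atom pairs C7-C3 and N8-C2. 50% of the way along the stretch of the path in which the bonds change, the electronic energy at B3LYP-D3(BJ)/def2-SVP in the gas phase lies 3.9 kcal/mol above the complex of the two partners; C7-C3 measures 2.11 Å (bond order 0.53), N8-C2 measures 2.25 Å (0.41).

Keep your eye on C7-C3 and N8-C2 once more. 97% of the way along that stretch, the energy lies at -46.2 kcal/mol; C7-C3 measures 1.60 Å (bond order 0.95), N8-C2 measures 1.68 Å (0.86).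

From the point at 97% of that stretch the energy has 18.9 kcal/mol yet to fall to the minimum at the product end of the path. The calculation gives a reaction energy that comes to -65.1 kcal/mol in electronic energy between the minima at the two ends of the path at B3LYP-D3(BJ)/def2-SVP in the gas phase.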